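How high is the barrier to turning the acetyl group here? Begin with the drawing: `N(c1noc(c1)C1CC1)C(=O)n1ccc2c1ccc(Oc1ncnc3c1C[CH2:3][N:6]([CH2:1]3)[C:4]([CH3:2])=[O:5])c2`. Find N6 in the ring fused to the pyrimidine; it carries the acetyl group through C4, and it also carries the ring methylenes C1 and C3. No bond forms or breaks: this is a rotation around the bond from carbon to nitrogen in a tertiary amide. The moving part is C4-N6, with O5 and the methyl carbon C2 swinging around it. The neural network potential OrbMol v2 provided the structures and energies.

The forecaster read the acetyl group on the ring nitrogen as a true tertiary amide, with C1 benzylic to the electron-poor pyrimidine and C3 an ordinary methylene one carbon removed from that ring. The two rotamers differed only in which methylene sat beside O5, and the forecaster therefore judged them almost equal in energy, with the start not strongly favoured. Turning, the forecaster reasoned, would break the overlap between the nitrogen lone pair and the carbonyl, and with no polar medium in the gas phase to support the more polar planar form, the barrier would come out lower than in such a medium. N6 was pictured as pyramidal at the saddle, its lone pair pointing away from O5 on the lower path while the methyl group C2 passed the lone pair side. Strain in the planar start, with C2 pressing against a ring methylene, seemed to trim the barrier a little, and the mildly electron-withdrawing pyrimidine on C1 seemed to make the nitrogen a poorer donor and trim it further. The remote urea and aryl ether were set aside as irrelevant. The forecaster then settled on a single figure for the barrier and on an axis stretching toward a single bond as the nitrogen pyramidalised.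

Gas-phase electronic energy is meant, measured from the first minimum, save where noted. The answer to the opening question is a 15.1 kcal/mol barrier in electronic energy. The path began from a single initial conformer. For the barrier in electronic energy the guess stood at 16.0 kcal/mol, 0.9 kcal/mol too high. Thermal corrections give 14.7 kcal/mol as the free energy of activation at 298 K (low modes treated after Grimme). The potential was fitted to ωB97M-V with def2-TZVPD.

How do the two ends compare? The end minus the start is 0.6 kcal/mol in electronic energy, too little to call one the lower. In free energy at 298 K the end lies at 0.4 kcal/mol against the start. Which atom keeps O5 company? The side of O5 is held by C3 before the turn and by C1 after the turn. Now follow the torsions. The torsion angle O5-C4-N6-C3 is about 5° before the turn, 61° at the saddle point and about 180° after the turn. At the transition state the dihedral angle O5-C4-N6-C1 comes to -61°; it is about 170° before the turn and about -5° after the turn.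

How far does the axis stretch? C4-N6 goes from 1.37 Å before the turn to 1.45 Å in the transition structure and to 1.37 Å after the turn. The forecast of 1.45 Å for the axis at the saddle point met the computed value. Next come the other bonds at the carbonyl carbon. At the transition state C4-O5 comes to 1.20 Å; it is 1.22 Å before the turn and 1.22 Å after the turn. At the transition state C4-C2 comes to 1.50 Å; it is 1.51 Å before the turn and 1.51 Å after the turn.

What does N6 do on the way through? The sum of the three bond angles at N6 reads about 330° at the saddle point, against 359° before the turn and 360° after the turn. At the saddle point both groups on N6 lean toward O5, one on each face of the carbonyl plane. Just one of the two ways over the top was followed.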